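`C/[N:4]=[N+:6](\C)[N-:8]C.FC(F)(F)[C:3]#[CH:2]`

Exam question: which number is "the barrier" of this step, and from where and at which level is it counted?

At the transition state the reacting atoms form a ring of five atoms, N4, N6, N8, C3 and C2, in the reaction `C/[N:4]=[N+:6](\C)[N-:8]C.FC(F)(F)[C:3]#[CH:2]>>C[N:4]1[N:6](C)[N:8](C)[C:3](C(F)(F)F)=[CH:2]1`. As drawn, from left to right, this step is a 1,3-dipolar cycloaddition of an azimine to an alkyne.

On the left, N4, N6 and N8 make a chain of three nitrogens, each carrying a methyl group. N6 in the middle has the formal positive charge and N8 the formal negative charge. The alkyne has a hydrogen on C2 and the trifluoromethyl group on C3. Two bonds form: N4-C2 forms and N8-C3 forms. N4-N6 drops to a single bond, and C2-C3, a triple bond on the left, is a double bond in the ring of the product.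

How high is the saddle point of this step? From which starting point is that height counted, and how does it move with the level of theory?

Barriers are counted from the separated molecules; unless something else is named they are given in electronic energy, in the gas phase, at ωB97M-V/def2-TZVP//B3LYP-D3(BJ)/def2-SVP. This step has a 19.2 kcal/mol barrier in electronic energy above the separated molecules at ωB97M-V/def2-TZVP//B3LYP-D3(BJ)/def2-SVP in the gas phase.

That zero is one of two. The same saddle point also has a 12.0 kcal/mol barrier in electronic energy above the complex of the two partners at ωB97M-V/def2-TZVP//B3LYP-D3(BJ)/def2-SVP in the gas phase. The two zeros can also be set side by side at the level of the geometries. Counted from the complex of the two partners the barrier in electronic energy at B3LYP-D3(BJ)/def2-SVP in the gas phase is 4.7 kcal/mol lower than counted from the separated molecules. The depth of the complex is no sharp number here: in a double-zeta basis close partners borrow each other's basis functions, and that lowers both the complex and the transition state by a few kcal/mol against the separated molecules.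

Now the level of theory. How does the barrier from the separated molecules change when only the energy evaluation is exchanged? With the saddle point and the minima on both sides kept as optimised at B3LYP-D3(BJ)/def2-SVP, the barrier in electronic energy above the separated molecules in the gas phase comes to 14.3 kcal/mol at B3LYP-D3(BJ)/def2-SVP, 21.2 kcal/mol at B3LYP/6-31G(d), 16.7 kcal/mol at PBE0-D3(BJ)/def2-TZVP and 19.2 kcal/mol at ωB97M-V/def2-TZVP. Each other level has its own shift against the level of the geometries. Set against B3LYP-D3(BJ)/def2-SVP, B3LYP/6-31G(d)//B3LYP-D3(BJ)/def2-SVP raises the barrier, counted from the separated molecules, by 7.0 kcal/mol, both in electronic energy in the gas phase. In the same way, set against B3LYP-D3(BJ)/def2-SVP, PBE0-D3(BJ)/def2-TZVP//B3LYP-D3(BJ)/def2-SVP raises the barrier, counted from the separated molecules, by 2.4 kcal/mol, both in electronic energy in the gas phase.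

Where does the step lead? The step ends with a -53.9 kcal/mol reaction energy in electronic energy between the minima at the two ends of the path at B3LYP-D3(BJ)/def2-SVP in the gas phase. The path closes with a -55.1 kcal/mol reaction energy in electronic energy between the minima at the two ends of the path at ωB97M-V/def2-TZVP//B3LYP-D3(BJ)/def2-SVP in the gas phase.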